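`O[C:8](=[O:9])/[C:4](O)=[CH:3]/O.[H][H]`

How high is the barrier of this step, and how far does that number differ from level to level?

The ring in which the bonds change has six atoms at the saddle point, C3, C4, C8, O9, Ha and Hb, and the step it belongs to is `O[C:8](=[O:9])/[C:4](O)=[CH:3]/O.[H][H]>>O[C:8]([OH:9])=[C:4](O)[CH2:3]O`. On the left stands a carboxylic acid whose C8 carries the carbonyl oxygen O9 and a hydroxyl group. C8 is joined to C4, which bears a hydroxyl group and a double bond to C3, and C3 bears a hydroxyl group of its own. Beside this molecule stands the hydrogen molecule, Hb bonded to Ha. On the right, both hydrogens have been taken up. Reading the two sides, Ha-Hb breaks, C3-Hb forms as a new bond, and O9-Ha forms as a new bond. C8-O9 drops to a single bond, C8-C4 rises to a double bond, and C3-C4 drops to a single bond, all in the same step.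

The saddle point and the minima on both sides were optimised at B3LYP-D3(BJ)/def2-SVP, and each other level is a single point on those geometries. Two questions are open. What barrier does each level give for this saddle point? And what size and direction has the shift of each against the level of the geometry?

The convention comes first: the level is B3LYP-D3(BJ)/def2-SVP in the gas phase and the energies are given in electronic energy, unless something else is named; a barrier is counted from the separated molecules. The starting figure is a barrier in electronic energy above the separated molecules at B3LYP-D3(BJ)/def2-SVP in the gas phase that comes to 47.5 kcal/mol.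

Among the single points, the calculation yields a barrier in electronic energy above the separated molecules at B3LYP/def2-SVP//B3LYP-D3(BJ)/def2-SVP in the gas phase that comes to 50.1 kcal/mol. Next comes a barrier in electronic energy above the separated molecules at M06-2X/def2-TZVP//B3LYP-D3(BJ)/def2-SVP in the gas phase that comes to 52.8 kcal/mol. The remaining single point supplies a barrier in electronic energy above the separated molecules at ωB97M-V/def2-TZVP//B3LYP-D3(BJ)/def2-SVP in the gas phase that comes to 52.0 kcal/mol.

Now the shifts. Take the dispersion term first: at B3LYP-D3(BJ)/def2-SVP, in electronic energy, the D3(BJ) dispersion term lowers the barrier, counted from the separated molecules, by 2.6 kcal/mol. Set against B3LYP-D3(BJ)/def2-SVP, M06-2X/def2-TZVP//B3LYP-D3(BJ)/def2-SVP raises the barrier, counted from the separated molecules, by 5.3 kcal/mol, both in electronic energy in the gas phase. In the remaining case, set against B3LYP-D3(BJ)/def2-SVP, ωB97M-V/def2-TZVP//B3LYP-D3(BJ)/def2-SVP raises the barrier, counted from the separated molecules, by 4.5 kcal/mol, both in electronic energy in the gas phase.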